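Take the reaction as drawn, and read off the groups that sit on the reacting atoms: `N[C:2](N)=[N:7]O.C[CH:6]=[CH2:1]>>C[CH:6]1[N:7](O)[C:2](N)(N)[CH2:1]1`. This step is classed by the bonds that change in it: a carbon-carbon bond forms, a carbon-nitrogen bond forms, a carbon-carbon double bond becomes a single bond and a carbon-nitrogen double bond becomes a single bond; the other members are steps that start from two molecules, taken from a public data set and computed anew, that share this pattern. In the steps of one class the same bonds change and the same ones share an atom; the members have at most 10 non-hydrogen atoms.

What do you see on the left? You have two molecules. One is hydroxyguanidine: its central carbon, C2, bears two amino groups and is double-bonded to N7, and N7 carries a hydroxyl group. The other is propene, with its double bond between C6 and C1. C6 bears the methyl group and one hydrogen, and C1 is the methylene end, with two hydrogens.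

Which atoms pair up? Follow the labels across the arrow. The methylene end joins the central carbon of the other molecule: C1-C2 forms. The carbon with the methyl group joins the nitrogen: C6-N7 forms. C6-C1 drops to a single bond, and C2-N7 drops to a single bond. At the saddle point, C1, C2, N7 and C6 make up a ring of four atoms.

And what do you get on the right? You get a four-membered ring with one nitrogen in it, an azetidine. In this ring, C2 is a saturated carbon bearing both amino groups, N7 is a ring nitrogen with its hydroxyl group, C6 is a ring carbon with the methyl group, and C1 is a ring methylene.

In this class two molecules meet at the saddle point; its barriers here are measured from the separated molecules, at B3LYP-D3(BJ)/def2-SVP, on that level's own geometries and harmonic frequencies, each gas ideal at 1 atm, 298.15 K. The Gibbs free energy of activation is the electronic barrier plus the changes in zero-point energy and thermal enthalpy, plus the entropy term, which is minus the temperature times the change in entropy. This step's barrier is 54.5 kcal/mol in electronic energy and 66.6 kcal/mol in free energy: a correction of +12.1 kcal/mol. The entropy term alone comes to +12.8 kcal/mol: at the saddle point two molecules move as one unit, and free motion has turned into vibration. Four in five of 82 counted steps of the class show a correction from +12.1 kcal/mol to +14.4 kcal/mol, median +13.4 kcal/mol; this step's correction lies at the lower end of that range. With only the electronic barrier of a further step in hand: add 13.4 kcal/mol, keep 1.3 kcal/mol as margin; at least four of five counted steps lay inside. Here: 67.9 kcal/mol by the sum, 66.6 kcal/mol by the calculation: 1.3 kcal/mol apart, inside the margin.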